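In `C[C:2]1=[CH:11][CH2:3][CH:8]=[C:9](c2ccc([N+](=O)[O-])cc2)[CH2:4]1>>C[c:2]1[cH:11][cH:3][cH:8][c:9](-c2ccc([N+](=O)[O-])cc2)[cH:4]1.[H][H]`, one bond has to be made, H3-H4, and two have to be broken, H3-C3 and C4-H4. The step drawn here, read from left to right, is a loss of dihydrogen from a cyclohexa-1,4-diene to an arene. The reactant `C[C:2]1=[CH:11][CH2:3][CH:8]=[C:9](c2ccc([N+](=O)[O-])cc2)[CH2:4]1` is a six-membered carbocycle with two drawn double bonds. Read round the ring, its atoms run C2, C11, C3, C8, C9, C4 and close back onto C2. C2 carries a methyl group and is doubly bonded to C11, which bears one hydrogen. C9 carries a para-nitrophenyl group and is doubly bonded to C8, which also bears one hydrogen. C3 stands between C11 and C8, and C4 stands between C2 and C9. Both are methylene carbons: H3 is one of the pair on C3, and H4 is one of the pair on C4. These two carbons lie opposite each other across the ring, with two ring atoms between them on either side, and no bond joins them. The two hydrogens that end up bonded to each other therefore start on separate carbons. Beyond the bonds to hydrogen, six ring bonds change. C3-C11, C3-C8, C2-C4 and C4-C9, drawn single in the reactant, gain double-bond character, and C11-C2 and C9-C8, drawn double there, become ring bonds of an arene. The methyl group and the para-nitrophenyl group stay as drawn on both sides of the arrow. The products are `C[c:2]1[cH:11][cH:3][cH:8][c:9](-c2ccc([N+](=O)[O-])cc2)[cH:4]1`, in which the new benzene ring has one hydrogen each on C3 and C4, and `[H][H]`, which holds H3 and H4.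

Gas phase, electronic energies, barriers from the reactant at its lowest located minimum; the geometries come from B3LYP-D3(BJ)/def2-SVP. This step's barrier reads 46.4 kcal/mol at B3LYP-D3(BJ)/def2-SVP and 50.1 kcal/mol at ωB97M-V/def2-TZVP, a move by +3.7 kcal/mol. Among the 73 steps of its class computed alike the median move is +3.6 kcal/mol; between +3.2 kcal/mol and +4.0 kcal/mol lie eight of ten: this step lies inside that span. In eight of ten or more of these steps the class's median, added to the barrier at B3LYP-D3(BJ)/def2-SVP, gave the barrier at ωB97M-V/def2-TZVP to within 0.4 kcal/mol: on a next step of the class computed alike allow for that much. For this step the sum is 50.0 kcal/mol and the barrier at ωB97M-V/def2-TZVP 50.1 kcal/mol: 0.1 kcal/mol apart, within the allowance.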